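`O=[C:1]=[CH:3]Cl.O=[N+]([O-])c1cccc([CH:5]=[O:8])c1`

C3-C5 forms and C1-O8 forms, while C3-C1 drops to a single bond and C5-O8 drops to a single bond. Those four changes are the whole job, and the full reaction can be read as one line: `O=[C:1]=[CH:3]Cl.O=[N+]([O-])c1cccc([CH:5]=[O:8])c1>>O=[N+]([O-])c1cccc([C@@H:5]2[C@H:3](Cl)[C:1](=O)[O:8]2)c1`. Every other connection in the two starting materials stays as drawn.

One starting material is chloroketene, `O=[C:1]=[CH:3]Cl`. Its C1 is the central carbon of the chain, double bonded to an oxygen on one side and to C3 on the other. C3 is the end carbon of that chain, and it carries one chlorine and one hydrogen.

The other starting material is a benzaldehyde with a nitro group on the ring, `O=[N+]([O-])c1cccc([CH:5]=[O:8])c1`. C5 is the aldehyde carbon, carrying one hydrogen and the benzene ring, with O8 as its carbonyl oxygen. The nitro group stands meta on the ring: one ring carbon lies between the carbon that carries C5 and the carbon that carries the nitro group. It has no bond to any of the reacting atoms.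

The product is a lactone, `O=[N+]([O-])c1cccc([C@@H:5]2[C@H:3](Cl)[C:1](=O)[O:8]2)c1`. It has a four-membered ring, made of three carbons and one oxygen. C1 is now the ring's carbonyl carbon, and it keeps the oxygen it brought from chloroketene as a double-bonded oxygen outside the ring. O8 has become the ring oxygen, lying between C1 and C5. C3 lies between C1 and C5 on the other side of the ring and still carries its chlorine and its hydrogen. C5 still carries its hydrogen and the benzene ring, and the nitro group stays on that ring in the same meta position. C3 and C5 each carry four different groups in the product, and the drawing gives each of them a defined configuration.

This reaction's class has a card, which rests on 40 reactions of our own computing; each is, as drawn, a [2+2] cycloaddition of a ketene with a carbonyl compound to a beta-lactone, and has a path that joins its two ends; all of them pair a monosubstituted ketene with an aromatic aldehyde; the same holds of this reaction, which is not one of them. Energies are electronic energies at ωB97M-V/def2-TZVP//B3LYP-D3(BJ)/def2-SVP in the gas phase; a barrier counts from the separated molecules. The card's median barrier, 19.0 kcal/mol, serves as the estimate for this reaction; eight of ten of the card's barriers lie between 12.4 kcal/mol and 24.0 kcal/mol. Tried on its own members, each left out in turn, the median of the others misses the calculated barrier by 3.7 kcal/mol on the mean; 30% of these estimates lie within two kcal/mol. This reaction's calculated barrier is 18.8 kcal/mol. Against the card's middle eight tenths this barrier lies inside the span. At 0.2 kcal/mol too high, the estimate's miss is smaller than the card's mean error of 3.7 kcal/mol. At the saddle point, C3-C5: between 2.45 Å and 2.60 Å in eight of ten of the card's reactions, 2.54 Å in their median, which is the estimate, 2.47 Å in the calculation, 0.07 Å apart; C1-O8: between 1.62 Å and 1.78 Å in eight of ten of the card's reactions, 1.70 Å in their median, which is the estimate, 1.72 Å in the calculation, 0.02 Å apart. Which of the two forming bonds is the longer, the estimate has right: C3-C5. The saddle point is early, judged by how far the bond changes have come.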